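Which bonds must be made and broken in `C[N-:6][N+:4]#[C:9]c1ccccc1F.CN(C)[C:8]#[N:3]>>CN(C)[c:8]1[n:6](C)[n:4][c:9](-c2ccccc2F)[n:3]1`, and what margin belongs on a further step of its class?

The bonds to be made are C9-N3, which joins the carbon end of the three-atom chain to the nitrogen of the cyano group, and N6-C8, which joins the nitrogen end of that chain to the cyano carbon. As drawn, from left to right, this step is a 1,3-dipolar cycloaddition of a nitrile imine to a cyano group.

The left-hand reactant, `C[N-:6][N+:4]#[C:9]c1ccccc1F`, is the nitrile imine, a chain of C9, N4 and N6 with a triple bond between C9 and N4. N4 carries the formal positive charge and N6 the formal negative charge. N6 bears a methyl group, and C9 bears a phenyl ring with fluorine on the ring carbon next to the point of attachment. The other reactant, `CN(C)[C:8]#[N:3]`, is dimethylcyanamide: C8 is triple-bonded to N3 and singly bonded to the nitrogen of a dimethylamino group, and N3 is a terminal atom with no substituent.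

The product, `CN(C)[c:8]1[n:3][c:9](-c2ccccc2F)[n:4][n:6]1C`, is one molecule with a five-membered ring of three nitrogens and two carbons, and it bears no formal charges as drawn. Its ring runs C8, N6, N4, C9, N3 and back to C8. The triple bonds C9-N4 and N3-C8 are gone from the product, and both atom pairs remain bonded inside the ring. N6 now has three neighbours: N4, C8 and its methyl carbon. C8 has N3, N6 and the dimethylamino nitrogen as its neighbours.

The comparison is of electronic energies in the gas phase; the two levels differ in how the energy is computed, not in the structures: the geometries are those of B3LYP-D3(BJ)/def2-SVP; reaction energies are differences between the separate, relaxed molecules of the two sides. From B3LYP/def2-SVP to B3LYP-D3(BJ)/def2-SVP this step's reaction energy goes from -79.8 kcal/mol to -86.8 kcal/mol; the shift is -7.0 kcal/mol. Among the 76 steps counted for this class, the same change of level shifts the reaction energy by -6.4 kcal/mol in the median, by -7.6 kcal/mol to -4.6 kcal/mol in eight of ten; not among those counted, this step lies inside that span. For a further step of this class, the reaction energy at B3LYP-D3(BJ)/def2-SVP is estimated as the one at B3LYP/def2-SVP less 6.4 kcal/mol; 1.8 kcal/mol is the margin, that span's farthest reach from its median; it is the shift's spread that the margin measures: how near either level comes to the true value is another matter. On this step: -79.8 kcal/mol less 6.4 kcal/mol gives -86.2 kcal/mol; at B3LYP-D3(BJ)/def2-SVP the calculation gives -86.8 kcal/mol, a gap of 0.6 kcal/mol, inside the margin; without the median shift the two values lie 7.0 kcal/mol apart.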